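In the nitrone `COC(=O)C[N+:5](=[CH2:8])[O-:4]`, N5 carries a formal positive charge and has three neighbours: the methylene end C8, the oxygen O4 with its formal negative charge, and a methylene carbon that links N5 to a methyl ester group. C8 bears two hydrogens and no other group, and O4 is bonded to N5 alone. The alkyne `FC(F)[C:9]#[CH:1]` has its triple bond between C9 and C1: C9 bears a difluoromethyl group, and C1 is the terminal carbon with one hydrogen. The alkyne adds across the two ends of the nitrone, and two bonds form: C8-C9 joins the methylene end to the substituted alkyne carbon, and O4-C1 joins the oxygen to the terminal carbon. C8-N5 drops to a single bond, and C9-C1 goes from a triple to a double bond. At the transition state the reacting atoms form a ring of five atoms. The product `COC(=O)C[N:5]1[CH2:8][C:9](C(F)F)=[CH:1][O:4]1` has a new ring of five atoms, and its nitrogen and oxygen carry no formal charge. Of this reaction's class 39 reactions are computed by us and summarised on a card (the numbers of one class's reactions, counted together); each is, as drawn, a 1,3-dipolar cycloaddition of a nitrone to an alkyne; all of them pair a nitrone with a terminal alkyne; the card takes, of each reaction, the path that bonds the substituted carbon of the alkyne to the carbon end of the dipole. Energies are electronic energies at ωB97M-V/def2-TZVP//B3LYP-D3(BJ)/def2-SVP in the gas phase; a barrier counts from the separated molecules. The card's barriers have a median of 11.8 kcal/mol; eight of ten lie between 9.1 kcal/mol and 13.7 kcal/mol. The card checks itself: one member is left out and estimated by the median of the rest, and so each in turn; the mean miss is 1.8 kcal/mol, and for 62% of the members the estimate comes within two kcal/mol. The estimate for this reaction is 11.8 kcal/mol: the median of the members beside it. This reaction's barrier from the calculation itself is 7.5 kcal/mol. Among the card's barriers this one lies under the lower end of the span that holds eight of ten. Estimate and calculation lie 4.3 kcal/mol apart, the estimate too high; on the mean the card errs by 1.8 kcal/mol, so this miss is the larger. At the saddle point, in eight of ten of the card's reactions C8-C9 measures between 2.16 Å and 2.26 Å; the card's estimate is 2.22 Å, the calculated length 2.27 Å; in eight of ten of the card's reactions O4-C1 measures between 1.98 Å and 2.12 Å; the card's estimate is 2.07 Å, the calculated length 2.10 Å.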